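On seeing `C/C(=C\N)C(=O)[C@H](C)N` beside `CC(=C=O)[C@H](N)[C@H](C)N`, the forecaster thought of a shift of a carbon group across a chain of three carbons. The drawn structures say what has to happen. In the labelled reaction `C/[C:6]([C:7](=O)[C@H:5](C)N)=[CH:2]\N>>C[C:6](=[C:7]=O)[C@H:2](N)[C@H:5](C)N`, C5 carries a methyl group and an amino group and is bonded to the carbonyl carbon C7. C7 is bonded to C6, which bears a methyl group, and C6 is doubly bonded to C2, which bears the other amino group. C5-C7 breaks. C5-C2 forms. C7-C6 rises to a double bond. C6-C2 drops to a single bond.

What should the saddle point look like? The forecaster pictured C5 bridging the chain from C7 over C6 to C2, with both of its changing bonds expected to be long and partial. The forecaster reasoned that the reactant should be the better stabilised of the two ends, so the step should cost energy. It reasoned that such a step would push the transition state toward the product side. The new bond to C2 would then be the shorter of the two partial bonds, and the bond to C7 would be the longer.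

How high should the barrier be? The forecaster argued that a migration of this kind could not use a good overlap if C5 kept its configuration, and that inversion at C5 would be costly as well. The barrier was therefore expected to lie among those of forbidden shifts. The forecaster thought that the amino group on C2 and the carbonyl group at C7 would polarise the reactant, so that C5 could travel with some ionic character. It reasoned that the amino group on C5 might support positive character there during the transit. These effects should take something off the barrier, and the forecaster judged that they could not make the step easy.

Now the calculation, beginning with the geometry. The reacting atoms C5, C7, C6 and C2 make up a ring of four atoms at the saddle point, and the path runs in one stage.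

How long is the new bond there? The optimised saddle point has C5-C2 measuring 2.22 Å at the transition state, against C5-C2 measuring 1.55 Å at the product end of the path. On this distance, the blind forecast of 2.05 Å for C5-C2 at the transition state came out 0.17 Å too short.

And the bond that is given up? It starts with C5-C7 measuring 1.54 Å at the reactant end of the path, and the saddle point shows C5-C7 measuring 2.17 Å at the transition state. The forecast of 2.25 Å for C5-C7 came out 0.08 Å too long, which counts as a hit.

How far have the bonds changed in electronic terms? A convention is needed here: by bond order is meant the Wiberg bond order in the IAO basis, by charge the IAO charge, at B3LYP-D3(BJ)/def2-SVP. The saddle point then carries a bond order of 0.35 for C5-C2 at the transition state and a bond order of 0.35 for C5-C7. Along the chain the computed values are a bond order of 1.52 for C7-C6 and a bond order of 1.09 for C6-C2. Set against the two ends of the path, C5-C2 has covered 36% of the way to its product bond order, while C5-C7 has covered 62% of the way to its product bond order.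

What happens to the charge on the migrating carbon? The analysis assigns -0.02 e on C5 at the reactant end of the path and -0.12 e on C5 at the transition state. For the carbon that receives it, the values are 0.01 e on C2 at the reactant end of the path and 0.10 e on C2 at the transition state. The guess that C5 might take on positive character does not hold: C5 is more negative at the transition state.

Where on the path does the saddle point stand? For the pair of bonds, the two forming and breaking bonds have made 49% of their change in bond order on average. As to the position, the blind forecast that the transition state would be late does not hold: the saddle point is central.

What remains is the energy. The convention comes before the values: what follows is electronic energy at ωB97M-V/def2-TZVP on geometries from B3LYP-D3(BJ)/def2-SVP in the gas phase wherever nothing else is named, with each barrier counted from the minimum at the reactant end of the path. Between the two ends, the computed path has a 17.0 kcal/mol reaction energy in electronic energy between the minima at the two ends of the path at ωB97M-V/def2-TZVP//B3LYP-D3(BJ)/def2-SVP in the gas phase.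

How high is the climb? On the geometry's own level the step has a barrier in electronic energy above the minimum at the reactant end of the path at B3LYP-D3(BJ)/def2-SVP in the gas phase that comes to 72.3 kcal/mol. A second functional yields a barrier in electronic energy above the minimum at the reactant end of the path at M06-2X/def2-TZVP//B3LYP-D3(BJ)/def2-SVP in the gas phase that comes to 76.6 kcal/mol. The value to be judged is a barrier in electronic energy above the minimum at the reactant end of the path at ωB97M-V/def2-TZVP//B3LYP-D3(BJ)/def2-SVP in the gas phase that comes to 76.3 kcal/mol. Against that number, the blind forecast of 52.0 kcal/mol for the barrier in electronic energy above the minimum at the reactant end of the path at ωB97M-V/def2-TZVP//B3LYP-D3(BJ)/def2-SVP in the gas phase came out 24.3 kcal/mol too low.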